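Which bonds change in the step `N/[CH:3]=[C:2](\N)C[CH:4](O)[CH:6]=O>>N[CH:3]([CH:6]=O)[C:2]1(N)C[CH:4]1O`, what barrier does the calculation give for it, and what is to be allowed for on a next step of its class? C2 and C3 are the two ends of a carbon-carbon double bond, and each of them bears one amino group. C3 carries one hydrogen as well. C2 carries a methylene group, and this methylene links it to C4. C4 bears one hydrogen and a hydroxyl group, and its remaining bond goes to C6, the carbon of an aldehyde group. The reactant is an open chain of five carbons, and the product has the same atoms, which makes the step an isomerisation of one molecule. By its class are meant the steps of two public data sets, computed anew, that share its pattern of bonds formed, broken and changed in order between the same elements. The aldehyde group is the part that changes its place. C4-C6 breaks. C6-C3 forms, and C3 now bears the aldehyde group beside its amino group and its hydrogen. C4-C2 forms. This new bond closes a three-membered ring of C2, C4 and the methylene carbon, with the amino group on C2 and the hydroxyl group on C4. C2-C3 drops to a single bond, and it now joins the ring to the side chain at C3. At the saddle point the reacting atoms form a ring of four atoms, which runs through C2, C3, C6 and C4. Counted from the minimum at the reactant end of the path: electronic energies, gas phase, geometries from B3LYP-D3(BJ)/def2-SVP throughout. This step's barrier is 44.4 kcal/mol at M06-2X/def2-TZVP and 44.8 kcal/mol at ωB97M-V/def2-TZVP: it moves by +0.4 kcal/mol. The class's own record, 256 steps computed alike: a median move of +0.8 kcal/mol, eight of ten from -0.4 kcal/mol to +2.1 kcal/mol: this step lies inside that span. What to allow for on a next step of this class computed alike: 1.3 kcal/mol around the barrier at M06-2X/def2-TZVP with the class's median added, as in eight of ten or more of these steps. This step's own sum, 45.2 kcal/mol, misses its barrier at ωB97M-V/def2-TZVP by 0.4 kcal/mol: within the allowance; without the median added the miss is 0.4 kcal/mol; this step is one of the 256 steps counted.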